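In `C1C[N+:9]([O-:7])=[CH:2]C1.C[C:1]([N+](=O)[O-])=[CH2:5]>>C[C@@:1]1([N+](=O)[O-])[C@H:2]2CCC[N:9]2[O:7][CH2:5]1`, the nitro group and a methyl group both sit on C1, and C5 is the methylene end of the same double bond. On the other molecule, C2 is a ring carbon with one hydrogen, double-bonded to N9, and N9 carries O7. The step drawn here, read from left to right, is a 1,3-dipolar cycloaddition of a nitrone to an alkene. Partner A is `[O-:7][N+:9]1=[CH:2]CCC1`, which bears C2, O7 and N9, and partner B is `[CH2:5]=[C:1](C)[N+](=O)[O-]`, which bears C1 and C5.

Two bonds must form, C2-C1 and O7-C5, and the new ring runs through C1, C2, N9, O7 and C5. In the same step, the C1-C5 double bond drops to a single bond and the C2-N9 double bond drops to a single bond. The path followed here is exo, and the reacting atoms form a ring of five atoms at the transition state.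

The forecaster reasoned that the nitro group would polarise the alkene and make C5 the electrophilic site. It also reasoned that the nucleophilic character would reside on O7. O7-C5 should then be the further along of the two forming bonds at the transition state. The forecaster thought that the methyl and nitro groups would impede C1, and that C2-C1 would stay relatively long. The forecaster argued that the nitro group should lower the orbital energy of the alkene and so bring the barrier down, while the groups on C1 should keep it from vanishing.

The geometry comes next. The optimised saddle point has 2.35 Å for C2-C1 and 1.79 Å for O7-C5 at the transition state. The forecast of 2.35 Å for C2-C1 is exactly the calculated value and counts as a hit. For the carbon-oxygen distance, the forecast of 2.05 Å for O7-C5 is 0.26 Å longer than the calculated value. The closed ring has a C2-C1 distance of 1.58 Å at the product end of the path and an O7-C5 distance of 1.42 Å.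

How far has each bond come at the saddle point? By bond order is meant the Wiberg bond order in the IAO basis, by charge the IAO charge, at B3LYP-D3(BJ)/def2-SVP. The bond order of C2-C1 at the transition state, 0.28, is smaller than that of O7-C5, 0.55. C2-C1 has made 29% of its change in bond order at the transition state, and O7-C5 has made 55% of its change in bond order. The blind forecast that O7-C5 would be further along than C2-C1 at the transition state holds: at the transition state, O7-C5 is further along than C2-C1. On average the two forming bonds stand at 42% of their change in bond order at the transition state, and the transition state is central. Among the bonds already present in the starting molecules, the same structure has a C2-N9 bond order of 1.41 at the transition state, a C1-C5 bond order of 1.32 and an O7-N9 bond order of 1.14. The path has a single stage.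

Which partner gives up charge on the way to this structure? Partner A has given up 0.18 e of charge at the transition state, and partner B has taken up 0.18 e of charge at the transition state. Among the frontier orbitals, the gap from the HOMO of partner A to the LUMO of partner B at B3LYP-D3(BJ)/def2-SVP, 3.3 eV, is smaller than the gap from the HOMO of partner B to the LUMO of partner A at B3LYP-D3(BJ)/def2-SVP, 7.6 eV.

What remains is the height of the climb and the place where the step ends. Unless the sentence names something else, read every energy as electronic energy at ωB97M-V/def2-TZVP on geometries from B3LYP-D3(BJ)/def2-SVP in the gas phase and every barrier as measured from the separated molecules. The calculation gives a barrier of 5.5 kcal/mol at ωB97M-V/def2-TZVP//B3LYP-D3(BJ)/def2-SVP in the gas phase, in electronic energy, above the separated molecules. The blind forecast of 9.0 kcal/mol for the barrier in electronic energy above the separated molecules at ωB97M-V/def2-TZVP//B3LYP-D3(BJ)/def2-SVP in the gas phase lies 3.5 kcal/mol over the calculated value. The closed ring lies at a reaction energy of -31.0 kcal/mol at ωB97M-V/def2-TZVP//B3LYP-D3(BJ)/def2-SVP in the gas phase, in electronic energy, between the separate, relaxed molecules of the two sides.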